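Look at this step on the board: `COC(=O)[N-:4]/[N+:7](C)=[N:8]/C.C[C:3]#[C:6]C>>COC(=O)[N:4]1[N:7](C)[N:8](C)[C:3](C)=[C:6]1C`. The forecaster's first thought on seeing these structures was that the three-nitrogen chain would be a poorly stabilised dipole with a high-lying filled orbital. The step drawn here, read from left to right, is a 1,3-dipolar cycloaddition of an azimine to an alkyne. Partner A is `C/[N:8]=[N+:7](\C)[N-:4]C(=O)OC`, which bears N4, N7 and N8, and partner B is `C[C:3]#[C:6]C`, which bears C3 and C6.

What can you read straight off the drawing? N4 carries the formal negative charge and the ester group. N7 in the middle carries the formal positive charge and a methyl group. N8 carries a methyl group and stands double-bonded to N7. Each alkyne carbon, C3 and C6, carries a methyl group as well. Two bonds form, N8-C3 and N4-C6, and that closes a ring of five atoms: three nitrogens and two carbons. N8-N7 drops to a single bond, and C3-C6 drops to a double bond inside the ring.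

You have the structures and nothing else at this point, so how would you reason about the barrier? The forecaster reasoned that such a dipole should react readily with a simple alkyne. It judged that the methyl groups on partner B would not hinder a dipole of this reactivity much. It inferred a figure for the barrier from that reactivity.

Which end of the dipole should bond more readily? The forecaster argued that the ester group would draw electron density from N4 and leave it the weaker nucleophile. It reasoned that N8 with only a methyl group would be the richer terminus and should lead the bond formation. The forecaster therefore expected N8-C3 to be shorter than N4-C6 at the transition state, and it guessed a length for each bond. And the position of the transition state along the path? The forecaster pictured the alkyne only slightly bent and judged the transition state to be central. You now have four items to hold against the calculation: a barrier, two lengths and that position.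

Now open the calculation and take the new bonds one at a time. The optimised saddle point has an N8-C3 distance of 2.14 Å at the transition state. The forecast of 2.15 Å for N8-C3 came out 0.01 Å too long, which counts as a hit. The other new bond appears in the same structure with an N4-C6 distance of 2.19 Å. The forecast of 2.35 Å for N4-C6 came out 0.16 Å too long. And where do these two distances end up? The finished ring carries an N8-C3 distance of 1.41 Å at the product end of the path and an N4-C6 distance of 1.45 Å.

How far have the bonds come at the saddle point? For that you need bond orders, and the bond orders are of Wiberg's kind, in the IAO basis and the charges are IAO charges, at B3LYP-D3(BJ)/def2-SVP. The structure has N8-C3 with a bond order of 0.34 at the transition state and N4-C6 with a bond order of 0.29. The bonds already present in the partners show N8-N7 with a bond order of 1.36, C3-C6 with a bond order of 2.38 and N7-N4 with a bond order of 1.21. N8-C3 stands at 32% of its change in bond order, and N4-C6 stands at 30% of its change in bond order. The two forming bonds have made 31% of their change in bond order on average. The blind forecast that the transition state would be central does not hold: this is an early transition state. And the two new bonds against each other? N8-C3 and N4-C6 are about equally far along at the transition state, with a synchronicity of 0.96 at the transition state. Along the path the bonds change in one stage.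

What does all this cost? Unless something else is named, an energy here is an electronic energy at ωB97M-V/def2-TZVP on geometries from B3LYP-D3(BJ)/def2-SVP in the gas phase, and a barrier is counted from the complex of the two partners. The partners have to change shape to reach the saddle point, and the electronic distortion energy of partner B at B3LYP-D3(BJ)/def2-SVP in the gas phase, 14.5 kcal/mol, is larger than that of partner A, 8.2 kcal/mol. Set against those costs is an electronic interaction energy of -12.9 kcal/mol between the two distorted partners at the transition state at B3LYP-D3(BJ)/def2-SVP in the gas phase. Now the frontier orbitals of the two partners. The gap from the HOMO of partner B to the LUMO of partner A at B3LYP-D3(BJ)/def2-SVP, 4.8 eV, is smaller than the gap from the HOMO of partner A to the LUMO of partner B at B3LYP-D3(BJ)/def2-SVP, 8.0 eV. And what does the whole step give back? The calculation puts the balance at a -49.1 kcal/mol reaction energy in electronic energy between the minima at the two ends of the path at ωB97M-V/def2-TZVP//B3LYP-D3(BJ)/def2-SVP in the gas phase.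

That leaves the item the forecast began with. How high is the climb? On the geometries optimised at B3LYP-D3(BJ)/def2-SVP, the saddle point's and those of the minima on both sides, the barrier in electronic energy above the complex of the two partners in the gas phase comes to 17.4 kcal/mol at B3LYP-D3(BJ)/def2-SVP, 21.3 kcal/mol at M06-2X/6-311+G(d,p), 16.2 kcal/mol at PBE0-D3(BJ)/def2-SVP, 19.2 kcal/mol at PBE0-D3(BJ)/def2-TZVP and 22.2 kcal/mol at ωB97M-V/def2-TZVP. The blind forecast of 16.0 kcal/mol for the barrier in electronic energy above the complex of the two partners at ωB97M-V/def2-TZVP//B3LYP-D3(BJ)/def2-SVP in the gas phase came out 6.2 kcal/mol too low.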